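The question is how high the barrier of the step `CC[C@@:8](C1OCCO1)([C:3](=[O:6])[O-:5])[N+:7](=O)[O-:4]>>CC/[C:8](C1OCCO1)=[N+:7](\[O-])[O-:4].[C:3](=[O:6])=[O:5]` is, how long C3-C8 is at the transition state, and where on the path that transition state lies.

On seeing the structures, the forecaster reasoned that the electron pair left on C8 would pass onto the nitro group. As drawn, from left to right, this step is a loss of carbon dioxide from a nitroacetate anion. The reactant holds a five-membered ring with two oxygens. That ring and an ethyl group stand on C8, which also carries C3 of the carboxylate and N7 of the nitro group. C3-C8 breaks, so C3 departs with O5 and O6 as carbon dioxide. O5-C3 rises to a double bond, and on the fragment that stays, C8-N7 rises to a double bond while the double bond from N7 to its unlabelled oxygen drops to a single bond.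

The forecaster judged the nitro group to be a strong sink for the negative charge developing at C8. It expected the ethyl group to disfavour that charge slightly. The forecaster thought that a barrier would remain, because a carbon-carbon bond would have to break and the carboxylate would start as a formed anion with its charge already solvated. It expected the nitro group to pull the barrier down against those costs. The forecaster reasoned that charge would have to reach the nitro group before C3-C8 was lost, and it expected that bond to be clearly stretched at the transition state. It expected C3 to become linear and C8 to turn planar along the way. The forecaster pictured the stretching as past its midpoint and the product geometry as unfinished, and it concluded that the transition state would be central.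

The answer begins with the bond that breaks. The optimised structures have C3-C8 measuring 1.60 Å at the reactant end of the path and C3-C8 measuring 2.26 Å at the transition state. The forecast of 2.10 Å for C3-C8 was 0.16 Å too short.

The electronic picture of the saddle point comes next. The charges are IAO charges and the bond orders are of Wiberg's kind, in the IAO basis, at B3LYP-D3(BJ)/ma-def2-SVP (with p functions on hydrogen). Along the path the bonds change in one stage. On the departing fragment, the calculation assigns O5-C3 with a bond order of 1.78 at the transition state and C3-O6 with a bond order of 1.79. On the fragment that stays, the saddle point has C8-N7 with a bond order of 1.22 and N7-O4 with a bond order of 1.29. The carboxylate carbon carries a charge of 0.51 e on C3 at the reactant end of the path and then a charge of 0.62 e on C3 at the transition state. The carbon that stays carries a charge of 0.00 e on C8 at the reactant end of the path and then a charge of -0.08 e on C8 at the transition state. The bond that breaks stands at C3-C8 with a bond order of 0.24, and C3-C8 has made 71% of its change in bond order. The blind forecast that the transition state would be central does not hold: this is a late transition state.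

The energies remain. The level is ωB97M-V/def2-TZVP//B3LYP-D3(BJ)/ma-def2-SVP (with p functions on hydrogen) in a conductor-like polarizable continuum model of water, the energies are given in electronic energy and a barrier is counted from the minimum at the reactant end of the path, unless something else is named; the geometries were optimised in that medium too. For the step as a whole, the calculation arrives at a reaction energy that comes to 7.2 kcal/mol in electronic energy between the minima at the two ends of the path at ωB97M-V/def2-TZVP//B3LYP-D3(BJ)/ma-def2-SVP (with p functions on hydrogen) in a conductor-like polarizable continuum model of water. On the part the medium plays, the barrier, counted from the reactant at its lowest located minimum, rises by 6.8 kcal/mol on the way from the gas phase into a conductor-like polarizable continuum model of dichloromethane, at B3LYP-D3(BJ)/ma-def2-SVP (with p functions on hydrogen), both on the geometries optimised in a conductor-like polarizable continuum model of water, in electronic energy. With a second medium, the barrier, counted from the reactant at its lowest located minimum, rises by 7.5 kcal/mol on the way from the gas phase into a conductor-like polarizable continuum model of acetonitrile, at B3LYP-D3(BJ)/ma-def2-SVP (with p functions on hydrogen), both on the geometries optimised in a conductor-like polarizable continuum model of water, in electronic energy. With a third, the barrier, counted from the reactant at its lowest located minimum, rises by 7.7 kcal/mol on the way from the gas phase into a conductor-like polarizable continuum model of water, at B3LYP-D3(BJ)/ma-def2-SVP (with p functions on hydrogen), both on the geometries optimised in a conductor-like polarizable continuum model of water, in electronic energy. As for the height of the climb, on the geometries optimised at B3LYP-D3(BJ)/ma-def2-SVP (with p functions on hydrogen), the saddle point's and those of the minima on both sides, the barrier in electronic energy above the minimum at the reactant end of the path in a conductor-like polarizable continuum model of water comes to 10.7 kcal/mol at B3LYP-D3(BJ)/ma-def2-SVP (with p functions on hydrogen), 8.7 kcal/mol at B3LYP-D3(BJ)/def2-TZVP, 14.0 kcal/mol at M06-2X/def2-TZVP, 13.8 kcal/mol at ωB97X-D/def2-TZVP and 15.4 kcal/mol at ωB97M-V/def2-TZVP. The blind forecast of 22.0 kcal/mol for the barrier in electronic energy above the minimum at the reactant end of the path at ωB97M-V/def2-TZVP//B3LYP-D3(BJ)/ma-def2-SVP (with p functions on hydrogen) in a conductor-like polarizable continuum model of water was 6.6 kcal/mol too high.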